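Let us put the step on the board, with the bonds we have to make and break: `COC(OC)[S@:7](C)=O.C[C:3](=[O:6])[O:9][OH:4]>>COC(OC)[S@:7](C)(=O)=[O:4].C[C:3]([OH:6])=[O:9]`. S7-O4 forms and H4-O6 forms, while O4-H4 breaks and O4-O9 breaks. O4 leaves O9 and ends up on S7, which carries a methyl group, an oxygen and a carbon bearing two methoxy groups. H4 passes from O4 to O6. On the other side of the peracid, O9-C3 rises to a double bond and C3-O6 drops to a single bond. As drawn, from left to right, this step is an oxidation of a sulfoxide to a sulfone by a peracid.

The saddle point and the minima on both sides are optimised at B3LYP-D3(BJ)/def2-SVP in gas phase, and every other level is a single point on those geometries. We have three questions for the board. How high does the saddle point stand above the separated molecules at each level? How far does each of those numbers lie from the one at the geometry's own level? And what does each level give for the reaction energy?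

What follows is electronic energy at B3LYP-D3(BJ)/def2-SVP in the gas phase wherever nothing else is named, with each barrier counted from the separated molecules. We write the barriers in a column, and the top entry is a barrier in electronic energy above the separated molecules at B3LYP-D3(BJ)/def2-SVP in the gas phase that comes to 4.4 kcal/mol. Under it we put a barrier in electronic energy above the separated molecules at B3LYP/6-31G(d)//B3LYP-D3(BJ)/def2-SVP in the gas phase that comes to 8.5 kcal/mol. The next line holds a barrier in electronic energy above the separated molecules at B3LYP-D3(BJ)/6-31G(d)//B3LYP-D3(BJ)/def2-SVP in the gas phase that comes to 4.0 kcal/mol. A third functional on that basis set gives us a barrier in electronic energy above the separated molecules at M06-2X/6-31G(d)//B3LYP-D3(BJ)/def2-SVP in the gas phase that comes to 20.2 kcal/mol. Keeping that functional and changing the basis set, we write a barrier in electronic energy above the separated molecules at M06-2X/def2-TZVP//B3LYP-D3(BJ)/def2-SVP in the gas phase that comes to 23.0 kcal/mol. The bottom line, with another functional on that second basis set, holds a barrier in electronic energy above the separated molecules at ωB97X-D/def2-TZVP//B3LYP-D3(BJ)/def2-SVP in the gas phase that comes to 18.8 kcal/mol.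

Now the reaction energies, in the same order of levels. We begin with a -53.1 kcal/mol reaction energy in electronic energy between the separate, relaxed molecules of the two sides at B3LYP-D3(BJ)/def2-SVP in the gas phase. Next come a -53.2 kcal/mol reaction energy in electronic energy between the separate, relaxed molecules of the two sides at B3LYP/6-31G(d)//B3LYP-D3(BJ)/def2-SVP in the gas phase and a -54.7 kcal/mol reaction energy in electronic energy between the separate, relaxed molecules of the two sides at B3LYP-D3(BJ)/6-31G(d)//B3LYP-D3(BJ)/def2-SVP in the gas phase. The third functional brings a -55.9 kcal/mol reaction energy in electronic energy between the separate, relaxed molecules of the two sides at M06-2X/6-31G(d)//B3LYP-D3(BJ)/def2-SVP in the gas phase. For the second basis set we write a -67.8 kcal/mol reaction energy in electronic energy between the separate, relaxed molecules of the two sides at M06-2X/def2-TZVP//B3LYP-D3(BJ)/def2-SVP in the gas phase and a -70.0 kcal/mol reaction energy in electronic energy between the separate, relaxed molecules of the two sides at ωB97X-D/def2-TZVP//B3LYP-D3(BJ)/def2-SVP in the gas phase.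

Back to the column of barriers, where we set each line against the top entry, from the second line down. For the second line, going from B3LYP-D3(BJ)/def2-SVP to B3LYP/6-31G(d)//B3LYP-D3(BJ)/def2-SVP, in electronic energy in the gas phase, raises the barrier, counted from the separated molecules, by 4.1 kcal/mol. For the third, going from B3LYP-D3(BJ)/def2-SVP to B3LYP-D3(BJ)/6-31G(d)//B3LYP-D3(BJ)/def2-SVP, in electronic energy in the gas phase, moves the barrier, counted from the separated molecules, by 0.4 kcal/mol, which counts as about the same. On the fourth line, going from B3LYP-D3(BJ)/def2-SVP to M06-2X/6-31G(d)//B3LYP-D3(BJ)/def2-SVP, in electronic energy in the gas phase, raises the barrier, counted from the separated molecules, by 15.8 kcal/mol. On the fifth, going from B3LYP-D3(BJ)/def2-SVP to M06-2X/def2-TZVP//B3LYP-D3(BJ)/def2-SVP, in electronic energy in the gas phase, raises the barrier, counted from the separated molecules, by 18.6 kcal/mol. And for the bottom line, going from B3LYP-D3(BJ)/def2-SVP to ωB97X-D/def2-TZVP//B3LYP-D3(BJ)/def2-SVP, in electronic energy in the gas phase, raises the barrier, counted from the separated molecules, by 14.4 kcal/mol.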